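`C[Si:3](C)(C)[C@@H:8]1[CH:1]=[CH:4][CH:5]=[C:7]1c1ccco1>>C[Si:3](C)(C)[C@:7]1(c2ccco2)[CH:8]=[CH:1][CH:4]=[CH:5]1`

`C[Si:3](C)(C)[C@H:8]1[CH:1]=[CH:4][CH:5]=[C:7]1C(=O)C(F)(F)F>>C[Si:3](C)(C)[C@@:7]1(C(=O)C(F)(F)F)[CH:8]=[CH:1][CH:4]=[CH:5]1`

The two reactions drawn here belong to one class: read from left to right, each is a [1,5]-sigmatropic shift of a silyl group around a cyclopentadiene ring.

The 2-furyl member and the trifluoroacetyl member share one framework: a cyclopentadiene ring of five carbon atoms, running C8, C1, C4, C5, C7 and closing back to C8, with a trimethylsilyl group held through Si3 on C8. In each reactant C8 is the saturated carbon of the ring and carries one hydrogen beside the silicon, while the double bonds of the ring are C4-C1 and C7-C5. The bond changes are the same in both reactions. The Si3-C7 bond forms and the Si3-C8 bond breaks, so the silicon ends on the ring atom next to the one it left. Within the ring, C8-C1 rises to a double bond, C5-C4 rises to a double bond, C7-C5 drops to a single bond and C4-C1 drops to a single bond. C8 keeps its hydrogen.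

The one group that differs stands on C7: a furan ring in the 2-furyl member, attached through the ring carbon next to the furan oxygen, and a trifluoroacetyl group in the trifluoroacetyl member, attached through its carbonyl carbon. C7 is the atom that gains the bond to Si3, so the changed group sits directly on a reacting atom. Neither group has a bond that forms or breaks as drawn. Each product is again a cyclopentadiene, its saturated carbon now C7, which bears both the trimethylsilyl group and the changed group.

Both levels are asked on one set of geometries, optimised at B3LYP-D3(BJ)/def2-SVP; either member's barrier starts from the reactant at its lowest located minimum; the barriers are told in electronic energy, in the gas phase; which barrier is the lower is said only for gaps over 1.0 kcal/mol.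

The 2-furyl member comes to a barrier of 17.4 kcal/mol at B3LYP-D3(BJ)/def2-SVP, the trifluoroacetyl member to one of 16.3 kcal/mol, a gap of 1.1 kcal/mol with the trifluoroacetyl member as the lower.

The 2-furyl member's barrier stands at 15.4 kcal/mol and the trifluoroacetyl member's at 14.2 kcal/mol at ωB97M-V/def2-TZVP: the trifluoroacetyl member has the lower one, by 1.2 kcal/mol.

With the change of level the 2-furyl member's barrier moves by -2.0 kcal/mol and the trifluoroacetyl member's by -2.1 kcal/mol; taken as the trifluoroacetyl member's barrier less the 2-furyl member's, the gap is -1.1 kcal/mol at B3LYP-D3(BJ)/def2-SVP and -1.2 kcal/mol at ωB97M-V/def2-TZVP, a move of 0.1 kcal/mol.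

Taking the counted pairs of the class together, 132 pairs of 107 reactions, the sizes of the moves have these medians: 1.8 kcal/mol for a barrier, 0.6 kcal/mol for a gap; for eight of ten gaps the move is 1.0 kcal/mol or less; among the 98 pairs with a called gap at B3LYP-D3(BJ)/def2-SVP the order is the same at ωB97M-V/def2-TZVP for 96, the other way round for none and too close to call for 2; this pair is one of those counted.

With a further pair of the class in view, the gap at B3LYP-D3(BJ)/def2-SVP carries over to ωB97M-V/def2-TZVP as it is, within 1.0 kcal/mol in eight cases of ten; a barrier by itself moves by 1.8 kcal/mol in the median, at least twice as far as a gap (0.6 kcal/mol); the 1.0 kcal/mol comes from the spread of the gaps' moves and holds nothing of the error of either level.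

With 0.1 kcal/mol, the move of this pair's gap lies within the 1.0 kcal/mol that eight of ten keep; the trifluoroacetyl member has the lower barrier at B3LYP-D3(BJ)/def2-SVP and at ωB97M-V/def2-TZVP alike: the order holds.

How often such an estimate holds was counted on some computed cases of the class; for further cases it may hold less often.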